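`CC(=O)O/[CH:5]=[CH:3]/[CH:1]=[CH2:2].O=C/[CH:6]=[CH:4]/Cl`

Two bonds have to be made here, C2-C6 and C5-C4, and no bond is broken outright. The diene `[CH2:2]=[CH:1]/[CH:3]=[CH:5]/OC(C)=O` carries an acetoxy group on C5 and ends in a plain methylene group at C2. Its partner `O=C/[CH:6]=[CH:4]/Cl` has the aldehyde group on C6 and the chlorine on C4. With labels the whole change is `CC(=O)O/[CH:5]=[CH:3]/[CH:1]=[CH2:2].O=C/[CH:6]=[CH:4]/Cl>>CC(=O)O[C@H:5]1[CH:3]=[CH:1][CH2:2][C@@H:6](C=O)[C@@H:4]1Cl`.

The other bonds can be read off the drawings. C2-C1 drops to a single bond, C3-C5 drops to a single bond, and C6-C4 drops to a single bond. C1-C3 rises to a double bond. The product `CC(=O)O[C@H]1C=CC[C@@H](C=O)[C@@H]1Cl` is a cyclohexene with the acetoxy group, the chlorine and the aldehyde group on three neighbouring ring carbons.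

At the saddle point the reacting atoms form a ring of six atoms. The diene is s-cis there, and the approach is endo. That saddle point and the minima on both sides were optimised at B3LYP-D3(BJ)/def2-SVP in the gas phase. Every other level named below is a single point on those same structures.

A chemist who finds a barrier quoted for a step like this wants to know what the figure is worth. How high is the barrier at the level of the geometries? What do the other levels give for it, and for the energy of the reaction? How many kilocalories lie between one level and the next?

A word on conventions comes before the energies: energies are given in electronic energy at B3LYP-D3(BJ)/def2-SVP in the gas phase, unless something else is named, and a barrier is counted from the separated molecules. For the approach of the two molecules the calculation finds a barrier of 10.9 kcal/mol in electronic energy above the separated molecules at B3LYP-D3(BJ)/def2-SVP in the gas phase. With the other basis set the result is a barrier of 16.3 kcal/mol in electronic energy above the separated molecules at B3LYP-D3(BJ)/def2-TZVP//B3LYP-D3(BJ)/def2-SVP in the gas phase. Next in the list stands a barrier of 14.6 kcal/mol in electronic energy above the separated molecules at M06-2X/6-311+G(d,p)//B3LYP-D3(BJ)/def2-SVP in the gas phase. The remaining level yields a barrier of 9.3 kcal/mol in electronic energy above the separated molecules at PBE0-D3(BJ)/def2-SVP//B3LYP-D3(BJ)/def2-SVP in the gas phase.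

Now the energy of the whole reaction, in the same order of levels. The geometry's own level has a reaction energy of -44.2 kcal/mol in electronic energy between the separate, relaxed molecules of the two sides at B3LYP-D3(BJ)/def2-SVP in the gas phase. Then comes a reaction energy of -35.3 kcal/mol in electronic energy between the separate, relaxed molecules of the two sides at B3LYP-D3(BJ)/def2-TZVP//B3LYP-D3(BJ)/def2-SVP in the gas phase. The third entry is a reaction energy of -47.2 kcal/mol in electronic energy between the separate, relaxed molecules of the two sides at M06-2X/6-311+G(d,p)//B3LYP-D3(BJ)/def2-SVP in the gas phase. The fourth is a reaction energy of -53.2 kcal/mol in electronic energy between the separate, relaxed molecules of the two sides at PBE0-D3(BJ)/def2-SVP//B3LYP-D3(BJ)/def2-SVP in the gas phase.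

What remains are the shifts of the barrier against the geometry's own level. In electronic energy in the gas phase, the change from B3LYP-D3(BJ)/def2-SVP to B3LYP-D3(BJ)/def2-TZVP//B3LYP-D3(BJ)/def2-SVP raises the barrier, counted from the separated molecules, by 5.4 kcal/mol. In electronic energy in the gas phase, the change from B3LYP-D3(BJ)/def2-SVP to M06-2X/6-311+G(d,p)//B3LYP-D3(BJ)/def2-SVP raises the barrier, counted from the separated molecules, by 3.7 kcal/mol. In electronic energy in the gas phase, the change from B3LYP-D3(BJ)/def2-SVP to PBE0-D3(BJ)/def2-SVP//B3LYP-D3(BJ)/def2-SVP lowers the barrier, counted from the separated molecules, by 1.5 kcal/mol.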